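How far along its path does the saddle point of this step lie, and where does it stand among the steps of its class?

The groups at the reacting atoms can be read from the reaction as drawn: `O=c1o[cH:1][cH:6][cH:8][cH:3]1.Clc1cccc([CH:2]=[CH2:9])c1>>O=C1O[C@H:1]2[CH:6]=[CH:8][C@@H:3]1[CH2:9][C@H:2]2c1cccc(Cl)c1`. The ring partner, `O=c1[cH:3][cH:8][cH:6][cH:1]o1`, is a ring of six atoms: one oxygen and five carbons. One of those carbons carries a carbonyl oxygen and is bonded to the ring oxygen, so the ring holds a cyclic ester group. C1 carries one hydrogen and is bonded to the ring oxygen. C3 carries one hydrogen and is bonded to the carbonyl carbon. C6 and C8 lie between them, each with one hydrogen; C6 is bonded to C1, and C8 is bonded to C3. The other partner, `[CH2:9]=[CH:2]c1cccc(Cl)c1`, has a vinyl group on a benzene ring, with chlorine on that ring meta to the vinyl group. C2 is the inner vinyl carbon: it carries one hydrogen and the chlorinated aryl ring. C9 is the methylene end, with two hydrogens.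

As drawn, from left to right, this step is a Diels-Alder reaction of a 2-pyrone with an alkene.

The reacting atoms of the ring partner are C1 and C3, the two ends of the carbon chain C1, C6, C8, C3. The reacting atoms of the alkene are C2 and C9. Two bonds form: C3-C9 joins the carbon next to the carbonyl group to the methylene end, and C1-C2 joins the carbon next to the ring oxygen to the carbon bearing the aryl ring. No bond is drawn as breaking in this step. In the ring partner, C3-C8 drops to a single bond and C6-C1 drops to a single bond, while C8-C6 rises to a double bond. In the alkene, C9-C2 drops to a single bond. C6 and C8 take part in no new bond to another atom, and their hydrogens stay in place. The product, `O=C1O[C@H:1]2[CH:6]=[CH:8][C@@H:3]1[CH2:9][C@H:2]2c1cccc(Cl)c1`, keeps the ester group, now as a bridge of two atoms between C1 and C3. Another bridge between these same atoms is C6 and C8, with the new double bond, and a further one is C2 and C9, with the chlorinated aryl ring on C2. C1, C3 and C2 are drawn as stereocentres, each with one hydrogen, and C9 is a methylene group.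

At B3LYP-D3(BJ)/def2-SVP in the gas phase: electronic energies, counted from the complex of the two partners; a bond's progress is the share made of its change in Wiberg bond order between the path's two ends. 24.9 kcal/mol is the barrier, -13.4 kcal/mol the reaction energy. At the saddle point C3-C9 measures 2.13 Å (bond order 0.44) and C1-C2 measures 2.25 Å (bond order 0.36). On the mean the two forming bonds have come 41% of their way at the saddle point; the 181 steps of its class computed alike show a median of 40%, eight of ten between 37% and 43%: this step lies inside that span. These steps split at their median reaction energy, -14.4 kcal/mol: the more downhill half has its saddle points at a median of 40%, the other half at 41%: within a point of each other: in this class the two halves do not part; this step is of the less downhill half. Three classes computed alike, in the order of their median reaction energies, each with that median and with the median of how far the bonds have come at its saddle points: 42 steps of the kind a 1,3-dipolar cycloaddition of a nitrile imine to an imine: -52.4 kcal/mol, 21%; this step's own class, 181 steps: -14.4 kcal/mol, 40%; 79 steps of the kind a 1,3-dipolar cycloaddition of nitrous oxide to an alkene: +0.9 kcal/mol, 42%. On a next step of this step's class allow for 3 points to either side of the class's median: eight of ten or more of its steps lie within that. This step's reaction energy is better taken from ωB97M-V/def2-TZVP, which on the same geometries gives -21.2 kcal/mol. At ωB97M-V/def2-TZVP the median reaction energy for this step's class would be about -21 kcal/mol in place of -14.4 kcal/mol. At ωB97M-V/def2-TZVP the median reaction energy for the 1,3-dipolar cycloaddition of nitrous oxide to an alkene would be about -5 kcal/mol in place of +0.9 kcal/mol, so over half of the steps counted for it are downhill, not uphill.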